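How far along its path does the saddle point of this reaction lie, and does this step go with its class?

Let us begin at the reactant end of the path, before any bond has started to change, and read the step as drawn: `C[CH:2]=[N+:8]=[N-:3].C[CH:6]=[S:4]>>C[C@H:2]1[N:8]=[N:3][C@@H:6](C)[S:4]1`. As drawn, from left to right, this step is a 1,3-dipolar cycloaddition of a diazo compound to a thiocarbonyl group.

Take the two molecules one at a time. The diazo compound is `C[CH:2]=[N+:8]=[N-:3]`. Its chain runs from C2 through N8 to N3, with a double bond drawn between C2 and N8 and another between N8 and N3. N8, in the middle, carries the formal positive charge, and N3, at the end of the chain, carries the formal negative charge. C2 bears one methyl group and one hydrogen, and N3 bears no substituent at all. The thiocarbonyl partner is `C[CH:6]=[S:4]`. Its C6 is doubly bonded to S4 and bears one methyl group and one hydrogen, and S4 is a terminal atom with nothing else on it. The two reacting carbons therefore carry the same pair of groups.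

Now read across to the other side of the arrow. The two ends of the chain, C2 and N3, each take up a new partner from the second molecule: C2 joins the sulfur and N3 joins the carbon. C2-S4 forms. N3-C6 forms. Those are the two new bonds of the step. C2-N8 drops to a single bond, and S4-C6 drops to a single bond. N8-N3 is drawn double on both sides of the arrow, so the drawings alone give it no change.

The product is `C[C@H:2]1[N:8]=[N:3][C@@H:6](C)[S:4]1`, and it carries no formal charges. It is a five-membered ring, running from C2 to N8, on to N3, then C6, then S4 and back to C2. C2 stands between N8 and S4, and C6 stands between N3 and S4, so the sulfur links the two carbons. Each of these ring carbons keeps its methyl group and its hydrogen, and each is drawn with a defined configuration.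

At B3LYP-D3(BJ)/def2-SVP in the gas phase: electronic energies, counted from the complex of the two partners; a bond's progress is the share made of its change in Wiberg bond order between the path's two ends. 4.1 kcal/mol is the barrier, -28.3 kcal/mol the reaction energy. The saddle point has C2-S4 at 2.51 Å (bond order 0.29) and N3-C6 at 2.27 Å (bond order 0.30). At the saddle point the two forming bonds have come 27% of their way on the mean; its class, 49 steps computed alike, has a median of 31%, with eight of ten from 27% to 37%: this step lies at the lower edge of that span, within a point of its end. Halved at the median of their reaction energies, -23.1 kcal/mol, these steps show a median of 28% at the saddle points of the more downhill half and of 36% in the other half: in this class the bonds have come less far at the saddle points of the more downhill steps; this step is of the more downhill half. Three classes, computed alike and ordered by their median reaction energies, each with that median and, behind it, the median of how far the bonds have come at its saddle points: a retro-Diels-Alder loss of carbon dioxide from the bicyclic adduct of a 2-pyrone and an alkyne, 169 steps: -53.1 kcal/mol, 39%; this step's class, 49 steps: -23.1 kcal/mol, 31%; a retro-Diels-Alder loss of an alkyne from a 7-oxanorbornadiene to a furan, 198 steps: +11.1 kcal/mol, 60%. On a next step of this step's class allow for 6 points to either side of the class's median: eight of ten or more of its steps lie within that; less far the more downhill that next step is. For steps of this kind the more reliable ωB97M-V/def2-TZVP puts the reaction energy about 8 kcal/mol lower than B3LYP-D3(BJ)/def2-SVP does, which would make it about -36 kcal/mol for this step. At ωB97M-V/def2-TZVP the median reaction energy for this step's class would be about -31 kcal/mol in place of -23.1 kcal/mol.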